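Notes to self on what "the barrier" means for this cycloaddition. Start from the drawings. The dipole `Br[C:3]#[N+:5][O-:4]` carries a bromine on C3, with N5 in the middle and the oxide oxygen O4 at the other end. The alkene `COC(=O)[C:8](Cl)=[CH2:7]` has a bare methylene end, C7, while C8 carries both a chlorine and the methyl ester group. The product `COC(=O)[C@@:8]1(Cl)[O:4][N:5]=[C:3](Br)[CH2:7]1` is a five-membered ring. C3-C7 forms and O4-C8 forms in the same step. C7-C8 drops to a single bond, and C3-N5 drops from a triple to a double bond. At the saddle point the reacting atoms form a ring of five atoms, and the ester carbonyl group is s-cis to the reacting C7-C8 double bond.

What would one expect before any energy is known? The forecaster reasoned that the dipole was small and reactive, and that bromine on the dipole and the ester on the alkene would each bring an empty orbital down, so that both frontier interactions should help. It thought the chlorine on C8 would get in the way somewhat at the oxygen end. The barrier was therefore expected to be easy to cross. For the reaction energy the forecaster argued that two pi bonds would be traded for two sigma bonds and that the dipole should shed its dipolar character. It reasoned that making a tetrasubstituted ring carbon would cost something, so the release should be a bit smaller than in simpler cases.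

Now the convention, stated once: unless something else is named, an energy here is an electronic energy at ωB97M-V/def2-TZVP on geometries from B3LYP-D3(BJ)/def2-SVP in the gas phase, and a barrier is counted from the separated molecules. On that footing the saddle point comes with an 8.5 kcal/mol barrier in electronic energy above the separated molecules at ωB97M-V/def2-TZVP//B3LYP-D3(BJ)/def2-SVP in the gas phase. For the height of the climb, the blind forecast of 11.0 kcal/mol for the barrier in electronic energy above the separated molecules at ωB97M-V/def2-TZVP//B3LYP-D3(BJ)/def2-SVP in the gas phase was 2.5 kcal/mol too high. The blind forecast of -46.0 kcal/mol for the reaction energy in electronic energy between the separate, relaxed molecules of the two sides at ωB97M-V/def2-TZVP//B3LYP-D3(BJ)/def2-SVP in the gas phase was 11.2 kcal/mol too high.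

Next, walk through the kinds of energy for this one saddle point. With zero-point energy, going from electronic energy to electronic energy with zero-point energy at B3LYP-D3(BJ)/def2-SVP in the gas phase moves the barrier, counted from the separated molecules, by 0.5 kcal/mol, which counts as about the same. For the enthalpy, going from electronic energy to enthalpy at B3LYP-D3(BJ)/def2-SVP in the gas phase moves the barrier, counted from the separated molecules, by 0.1 kcal/mol, which counts as about the same. The free energy is the next stop, where the calculation gives a 21.0 kcal/mol barrier in free energy (harmonic, 1 atm) above the separated molecules at ωB97M-V/def2-TZVP//B3LYP-D3(BJ)/def2-SVP in the gas phase. The matching correction is worth noting on its own line: going from electronic energy to free energy (harmonic, 1 atm) at B3LYP-D3(BJ)/def2-SVP in the gas phase raises the barrier, counted from the separated molecules, by 12.5 kcal/mol.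

Then the soft vibrations. In the treatment after Grimme, each vibration's entropy is placed between that of a harmonic oscillator and that of a free rotor, closer to the rotor the softer the vibration is, while zero-point energy and enthalpy stay harmonic. Treated that way, the same saddle point has a 21.2 kcal/mol barrier in free energy (low modes after Grimme, 1 atm) above the separated molecules at ωB97M-V/def2-TZVP//B3LYP-D3(BJ)/def2-SVP in the gas phase.

Last, the standard state. With harmonic modes the number to quote is a 19.1 kcal/mol barrier in free energy (harmonic, 1 M) above the separated molecules at ωB97M-V/def2-TZVP//B3LYP-D3(BJ)/def2-SVP in the gas phase. Changing both the low-mode treatment and the standard state yields a 19.3 kcal/mol barrier in free energy (low modes after Grimme, 1 M) above the separated molecules at ωB97M-V/def2-TZVP//B3LYP-D3(BJ)/def2-SVP in the gas phase.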